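Student: How close can somebody come to this transition state from the drawn structures alone, and where does such an estimate land against the calculation?

Let us begin with what the forecaster could see and what it could not. It had the two reactants, `[H]/[N:6]=[N:5]\[C:9](C)=N\[H]` and `[CH:2]#[C:8]CN`, the two products, `[H]/N=[C:9](\C)[C:8](=[CH2:2])CN` and `[N:6]#[N:5]`, and the bonds that change. It knew the method and the medium. It had no energy, no length and no bond order from the calculation. To fix names, partner A is `[H]/[N:6]=[N:5]\[C:9](C)=N\[H]`, which bears H6, N5, N6 and C9, and partner B is `[CH:2]#[C:8]CN`, which bears C2 and C8.

Read the drawn structures yourself. C2-H6 forms and C8-C9 forms, while N6-H6 breaks and C9-N5 breaks. The two nitrogen atoms N5 and N6 leave as a molecule of their own. The reacting atoms H6, N6, N5, C9, C8 and C2 form a ring of six atoms at the transition state.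

Now the forecast. The forecaster reasoned that the hydrogen would move readily from nitrogen to carbon. It expected the carbon transfer to be the costly part, since C9 would have to leave N5 through an unactivated single bond. The forecaster thought that the release of the dinitrogen molecule would pull the process forward. It expected the cleavage at C9 and the bending of the alkyne to keep the barrier above that of a hydrogen-only transfer. For the geometry, the forecaster argued that the new carbon-carbon contact should still be long at the saddle point. It expected the bond from C9 to N5 to be stretched considerably, because the migrating carbon would need loosening before the new bond could gain strength. The forecaster pictured the hydrogen transfer somewhat ahead and the carbon transfer somewhat behind, and it concluded that the transition state would be central.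

We turn to the calculation, and geometry comes before energy. The optimised saddle point has a single imaginary frequency of 924i cm-1, and the path has a single stage. For the new carbon-carbon contact it shows a C8-C9 distance of 2.32 Å at the transition state, against a C8-C9 distance of 1.49 Å at the product end of the path. On that contact, the blind forecast of 2.25 Å for C8-C9 at the transition state was 0.07 Å too short, which counts as a hit.

The next bond to ask about is the one that lets C9 go. It starts with a C9-N5 distance of 1.45 Å at the reactant end of the path, and the saddle point has a C9-N5 distance of 1.52 Å at the transition state. The forecast of 1.90 Å for C9-N5 was 0.38 Å too long.

The hydrogen sits between its two neighbours, with an N6-H6 distance of 1.28 Å and a C2-H6 distance of 1.32 Å. In the motion across the saddle, N6-H6 makes up 50% of the stretching of the four forming and breaking bonds in the imaginary mode and C2-H6 makes up 47% of the stretching of the four forming and breaking bonds in the imaginary mode.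

How high is the climb? A convention is needed here: energies are given in electronic energy at M06-2X/def2-TZVP//B3LYP-D3(BJ)/def2-SVP in the gas phase, unless something else is named, and a barrier is counted from the separated molecules. Splitting the climb into parts, the calculation finds 34.5 kcal/mol of electronic energy to distort partner A into its transition-state shape at B3LYP-D3(BJ)/def2-SVP in the gas phase. For the alkyne it is 17.7 kcal/mol of electronic energy to distort partner B into its transition-state shape at B3LYP-D3(BJ)/def2-SVP in the gas phase. Against these stands an electronic interaction energy of -28.0 kcal/mol between the two distorted partners at the transition state at B3LYP-D3(BJ)/def2-SVP in the gas phase. The geometry level itself yields a barrier of 24.3 kcal/mol in electronic energy above the separated molecules at B3LYP-D3(BJ)/def2-SVP in the gas phase. The single-point energy on that geometry yields a barrier of 35.7 kcal/mol in electronic energy above the separated molecules at M06-2X/def2-TZVP//B3LYP-D3(BJ)/def2-SVP in the gas phase. For this height, the blind forecast of 32.0 kcal/mol for the barrier in electronic energy above the separated molecules at M06-2X/def2-TZVP//B3LYP-D3(BJ)/def2-SVP in the gas phase was 3.7 kcal/mol too low. The whole step comes with a reaction energy of -94.2 kcal/mol in electronic energy between the separate, relaxed molecules of the two sides at M06-2X/def2-TZVP//B3LYP-D3(BJ)/def2-SVP in the gas phase.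

How far have the bonds come at the saddle point? Here charges are IAO charges and bond orders are Wiberg bond orders in the IAO basis, at B3LYP-D3(BJ)/def2-SVP. For the hydrogen, N6-H6 has covered 47% of the way to its product bond order at the transition state, and C2-H6 has covered 45% of the way to its product bond order. On the carbon side, C8-C9 has covered 24% of the way to its product bond order, and C9-N5 has covered 12% of the way to its product bond order. Over the set, the four forming and breaking bonds have made 32% of their change in bond order on average. Concerning the place of the saddle point along the path, the blind forecast that the transition state would be central does not hold: the transition state is early.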